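Start with what sits on the reacting atoms in the drawing: `CO[CH:7]=[C:3]=O.COC(C)=[C:9]=[O:6]>>CO/C(C)=[C:9]1/[C@H:7](OC)[C:3](=O)[O:6]1`.

On the left stands `CO[CH:7]=[C:3]=O`, a ketene. Its end carbon C7 carries a methoxy group and one hydrogen. Next to C7 lies C3, the central ketene carbon, which bears its oxygen and nothing else. On the right stands `COC(C)=[C:9]=[O:6]`, also a ketene. Its central carbon C9 bears the oxygen O6 and is double-bonded to a carbon that carries a methoxy group and a methyl group. Those two groups sit next to C9, one atom out from it. Of the four reacting atoms, C7 alone carries a hydrogen, and C7 alone carries a group of its own.

As drawn, from left to right, this step is a [2+2] cycloaddition of two ketenes to a 4-alkylidene beta-lactone (the diketene type).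

Two bonds form. One is C7-C9, which joins the substituted end of the left-hand ketene to the central carbon of the right-hand ketene. The other is C3-O6, which joins the central carbon of the left-hand ketene to the oxygen of the right-hand ketene. C7-C3 drops to a single bond. C9-O6 drops to a single bond as well. Every atom of both ketenes ends up in the one product.

The product is `CO/C(C)=[C:9]1/[C@H:7](OC)[C:3](=O)[O:6]1`. It holds a four-membered ring. Going round it, C9 is joined to C7, C7 to C3, C3 to O6, and O6 back to C9. C3 keeps its own oxygen as a carbonyl outside the ring, and with O6 beside it that carbon is now the carbonyl carbon of a lactone. C7 keeps its hydrogen and its methoxy group, and with C3 and C9 as neighbours it is a stereocentre, drawn with one configuration. C9 keeps its double bond to the carbon with the methoxy and methyl groups. That double bond now stands outside the ring and is drawn with a defined geometry. Both methoxy groups and the methyl group stay as they were, attached where they started.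

How far have C7-C9 and C3-O6 come at the saddle point, and where does that put this step among its like?

Energies are electronic, at B3LYP-D3(BJ)/def2-SVP in the gas phase, counted from the complex of the two partners; how far a bond has come means the share made of its change in Wiberg bond order between the path's two ends. 15.8 kcal/mol is the barrier, -43.6 kcal/mol the reaction energy. At the saddle point C7-C9 measures 2.13 Å (bond order 0.29) and C3-O6 measures 2.28 Å (bond order 0.15). On the mean the two forming bonds have come 22% of their way at the saddle point; the 251 steps of its class computed alike show a median of 33%, eight of ten between 26% and 44%: this step lies under the lower end of that span. Halved at the median of their reaction energies, -30.8 kcal/mol, these steps show a median of 28% at the saddle points of the more downhill half and of 39% in the other half: in this class the bonds have come less far at the saddle points of the more downhill steps; this step is of the more downhill half. Three classes, computed alike and ordered by their median reaction energies, each with that median and, behind it, the median of how far the bonds have come at its saddle points: a 1,3-dipolar cycloaddition of a nitrile imine to an alkene, 273 steps: -56.0 kcal/mol, 23%; this step's class, 251 steps: -30.8 kcal/mol, 33%; a Chugaev elimination, 42 steps: +2.6 kcal/mol, 45%. Over the steps of this step's class the bond in C7-C9's place is the further along at the saddle point in 97 of every 100, the one in C3-O6's place in 0; in 3 the two are level or no call can be made; in this step C7-C9 is the further along. In this step's class the bonds have come within 11 points of the class's median in eight of ten or more of the steps: so much to allow for on a next step of the class; less far the more downhill that next step is.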